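`[CH:5]#[N+:4][CH2-:6].C[C:1]#[C:2]c1cccnc1>>C[C:1]1=[C:2](c2cccnc2)[CH:5]=[N:4][CH2:6]1`

`C[C:5]#[N+:4][CH2-:6].C[C:1]#[C:2]c1cccnc1>>C[C:5]1=[N:4][CH2:6][C:1](C)=[C:2]1c1cccnc1`

The two reactions drawn here belong to one class: read from left to right, each is a 1,3-dipolar cycloaddition of a nitrile ylide to an alkyne.

Both reactions use the same alkyne, with its triple bond between C1 and C2. C1 carries a methyl group. C2 carries a pyridine ring, attached through a ring carbon that has one further carbon between it and the ring nitrogen. The other partner in both is a chain of three atoms, C5, N4 and C6, drawn with a triple bond from C5 to N4, a positive formal charge on N4 and a negative one on the methylene end, C6. In the hydrogen member and the methyl member alike, two bonds form: C5-C2 and C6-C1. No bond breaks as drawn. The C2-C1 triple bond drops to a double bond, and the carbon-nitrogen triple bond of the ylide becomes a double bond. The one change between the two reactions is the group on C5: a hydrogen in the hydrogen member, a methyl group in the methyl member. That group sits directly on a reacting atom. Each product is a ring of five atoms, four carbons and one nitrogen, holding a carbon-carbon double bond, a carbon-nitrogen double bond and a methylene group.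

A gap is called only where it is larger than 1.0 kcal/mol; the barriers are given at B3LYP-D3(BJ)/def2-SVP, in the gas phase, all of them; the zero of both barriers is the separated molecules; the geometries come from B3LYP-D3(BJ)/def2-SVP for both kinds of energy, the harmonic frequencies from the same level; the zero-point-corrected energy is the electronic energy plus the zero-point energy of the harmonic vibrations. In electronic energy, the hydrogen member has a barrier of 9.3 kcal/mol and the methyl member one of 6.1 kcal/mol; between the two lies a gap of 3.2 kcal/mol, the methyl member being the lower. In the zero-point-corrected energy the barrier is 10.4 kcal/mol for the hydrogen member and 6.7 kcal/mol for the methyl member, a gap of 3.7 kcal/mol with the methyl member as the lower. The hydrogen member's barrier moves by +1.1 kcal/mol from electronic energy to the zero-point-corrected energy, the methyl member's by +0.6 kcal/mol; the gap, the methyl member's barrier less the hydrogen member's, goes from -3.2 kcal/mol to -3.7 kcal/mol: a move of 0.5 kcal/mol. Among 136 counted pairs that 153 reactions of the class form, by size, the median move is 0.9 kcal/mol for a barrier and 0.2 kcal/mol for a gap, and eight gaps of ten move by 0.4 kcal/mol or less; the order that is called in electronic energy, in 99 pairs, stands in the zero-point-corrected energy in 94, is turned round in none and is too close to call in 5; the count takes in this pair too. Turning to a further pair of the class, carry the gap over from electronic energy to the zero-point-corrected energy unchanged and allow 0.4 kcal/mol, which covers eight cases of ten; against a gap's 0.2 kcal/mol, a barrier's own median move is 0.9 kcal/mol: twice as much or more; what is counted is what the change of the kind of energy does to a pair's gap, not the error of the harmonic treatment. Worked on this pair: a move of 0.5 kcal/mol, beyond the allowance of 0.4 kcal/mol; and the order stands: the lower barrier is the methyl member's in electronic energy and in the zero-point-corrected energy.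

How often such an estimate holds was counted on some computed cases of the class; for further cases it may hold less often.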